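`Cl/[CH:6]=[CH:3]/[CH:7]=[CH2:1].c1cc(C[CH:9]=[O:4])co1`

Student: What changes when the diene in my ring closure with an aldehyde carries a chlorine on its end carbon?

Tutor: How far does that one chlorine on C6 shift the barrier? Let us read the structures before any energy. The chloro member is `Cl/[CH:6]=[CH:3]/[CH:7]=[CH2:1].c1cc(C[CH:9]=[O:4])co1>>Cl[C@H:6]1[CH:3]=[CH:7][CH2:1][C@H:9](Cc2ccoc2)[O:4]1`, and the hydrogen member is `[CH2:1]=[CH:7][CH:3]=[CH2:6].c1cc(C[CH:9]=[O:4])co1>>c1cc(C[C@@H:9]2[CH2:1][CH:7]=[CH:3][CH2:6][O:4]2)co1`. In both, the aldehyde `[O:4]=[CH:9]Cc1ccoc1` meets a diene. Two bonds form, C1-C9 and C6-O4, and a ring of six atoms closes. C9-O4 drops to a single bond, as do C1-C7 and C3-C6, while C7-C3 rises to a double bond. The five-membered ring of the aldehyde stays as drawn.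

Now the change itself. The two reactions differ in one group, the one on C6: a chlorine in the chloro member, a hydrogen in the hydrogen member. C6 is itself a reacting atom: it gains the bond to O4. Several questions are open. How high is each barrier? Does C6-O4, the bond on the changed atom, come along differently from one member to the other? What happens at C1-C9, at the opposite end of the diene? And where does each step end?

Here the level is ωB97M-V/def2-TZVP//B3LYP-D3(BJ)/def2-SVP in the gas phase, energies are told in electronic energy and a barrier is measured from the separated molecules, save where something else is named. For the barrier itself, from the hydrogen member to the chloro member the barrier in electronic energy above the separated molecules at ωB97M-V/def2-TZVP//B3LYP-D3(BJ)/def2-SVP in the gas phase goes down by 2.9 kcal/mol, from 25.4 kcal/mol to 22.5 kcal/mol.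

Now look at each transition state. In each member the reacting atoms form a ring of six atoms, and the shape is exo. The next bond to ask about is C6-O4, on the changed atom. How far has it come? Bond orders are Wiberg bond orders in the IAO basis, at B3LYP-D3(BJ)/def2-SVP. The share of its change in bond order that C6-O4 has made at the transition state of the chloro member, 30%, is smaller than that at the transition state of the hydrogen member, 36%.

How long are the two new bonds in the optimised structures? The hydrogen member shows 2.04 Å for C1-C9 and 2.05 Å for C6-O4 at the transition state of the hydrogen member, and the chloro member shows 2.00 Å for C1-C9 and 2.07 Å for C6-O4 at the transition state of the chloro member. The two members are about the same in the C6-O4 distance and the share of its change in bond order that C1-C9 has made, all at the transition state.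

Then comes C1-C9, at the opposite end of the diene. C1-C9 at the transition state of the hydrogen member, 2.04 Å, is longer than that bond at the transition state of the chloro member, 2.00 Å. Setting the two new bonds of one member side by side, at the transition state of the chloro member, C6-O4 is less advanced than C1-C9.

Where does each step end, once the ring is closed? In the calculation, the reaction energy in electronic energy between the separate, relaxed molecules of the two sides at ωB97M-V/def2-TZVP//B3LYP-D3(BJ)/def2-SVP in the gas phase for the chloro member, -34.0 kcal/mol, is lower than that for the hydrogen member, -27.7 kcal/mol.

A second pair of barriers stands beside the first: the barrier in electronic energy above the separated molecules at B3LYP-D3(BJ)/def2-SVP in the gas phase for the hydrogen member, 20.1 kcal/mol, is higher than that for the chloro member, 17.1 kcal/mol.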